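Reading the groups off the two starting molecules: in `CC(=O)O/[CH:6]=[CH:3]/[CH:8]=[CH2:7]`, C6 at one end of the diene chain bears an acetoxy group through its oxygen, plus one hydrogen, and C7 at the other end is a plain methylene end. In `C[C:9](c1ccco1)=[S:5]`, C9 bears a methyl group and a furan ring, joined through the ring carbon next to the furan oxygen, and S5 sits on C9 by a double bond.

The whole step as drawn: `CC(=O)O/[CH:6]=[CH:3]/[CH:8]=[CH2:7].C[C:9](c1ccco1)=[S:5]>>CC(=O)O[C@@H:6]1[CH:3]=[CH:8][CH2:7][S:5][C@:9]1(C)c1ccco1`.

The step drawn here, read from left to right, is a hetero-Diels-Alder reaction of a diene with a thiocarbonyl compound.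

Note on the chain: C6-C3 and C8-C7 are the two double bonds of the diene, and C3-C8 is the single bond between them. The acetoxy oxygen and C8 stand trans across C6-C3.

The product `CC(=O)O[C@@H:6]1[CH:3]=[CH:8][CH2:7][S:5][C@:9]1(C)c1ccco1` is one molecule, a six-membered ring of one sulfur atom and five carbons. Two bonds are new. C6-C9 forms, joining the acetoxy-bearing carbon to the thiocarbonyl carbon, and C7-S5 forms, joining the methylene end to sulfur. No bond is gone outright; what is gone is double-bond character. C9-S5 drops to a single bond, and so do C6-C3 and C8-C7. C3-C8 rises to a double bond, the one double bond of the new ring.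

In the product, C6 and C9 are adjacent stereocentres, each drawn with a definite configuration; C9 bears no hydrogen, and C6 bears one. C7 is now a methylene group between S5 and C8.

Reaction energies are differences between the separate, relaxed molecules of the two sides; electronic energies in the gas phase are used throughout; the geometries come from B3LYP-D3(BJ)/def2-SVP and stay the same at both levels.

This step's reaction energy reads -29.9 kcal/mol at B3LYP-D3(BJ)/def2-SVP and -35.7 kcal/mol at ωB97M-V/def2-TZVP: the reaction energy shifts by -5.8 kcal/mol.

For this class (160 counted steps), shifts run from -5.9 kcal/mol to -1.6 kcal/mol in eight cases of ten, with a median of -3.8 kcal/mol; this step, one of those counted, lies inside that span.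

Given a further step of the class, take 3.8 kcal/mol off the value at B3LYP-D3(BJ)/def2-SVP, and the result estimates that step's reaction energy at ωB97M-V/def2-TZVP, allowing 2.2 kcal/mol (how far that span reaches from its median); it is the shift's spread that the margin measures: how near either level comes to the true value is another matter; the margin, 2.2 kcal/mol, is more than half of the median's 3.8 kcal/mol: the rule tells which way the reaction energy shifts rather than by how much.

Worked on this step, -29.9 kcal/mol less 3.8 kcal/mol makes -33.7 kcal/mol; the calculation at ωB97M-V/def2-TZVP has -35.7 kcal/mol, a gap of 2.0 kcal/mol, inside the margin; the rule aside, 5.8 kcal/mol separates the value at B3LYP-D3(BJ)/def2-SVP from the value at ωB97M-V/def2-TZVP.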